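Question: how high is the barrier of this step, and what does it come to at each level of theory on one set of geometries?

Answer: in the diene `O=C[C:6]([CH:5]=[CH2:9])=[CH2:3]` a formyl group sits on C6, an inner carbon of the chain C3, C6, C5, C9, while C3 and C9 are methylene ends and C5 carries a single hydrogen. In the other reactant, `CN(C)C(=O)C[CH:1]=[O:7]`, the aldehyde carbon C1, double-bonded to O7, carries a methylene group, and that methylene joins the dimethylamide group. The product is `CN(C)C(=O)C[C@@H:1]1[CH2:9][CH:5]=[C:6](C=O)[CH2:3][O:7]1`, a six-membered ring of C1, C9, C5, C6, C3 and O7 that keeps the formyl group on C6 and has the dimethylamide group on the side chain at C1. Two bonds form, C9-C1 and C3-O7. C1-O7, C9-C5 and C6-C3 each drop to a single bond, and C5-C6 rises to a double bond. The step drawn here, read from left to right, is a hetero-Diels-Alder reaction of a diene with a heterodienophile.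

The saddle point and the minima on both sides were optimised at B3LYP-D3(BJ)/def2-SVP, and each further level here is a single point on those geometries. At the saddle point the reacting atoms form a ring of six atoms, and the transition state is endo. How high is this saddle point, what does each further level make of it, and what energy separates the two sides of the step?

Unless the sentence names something else, read every energy as electronic energy at B3LYP-D3(BJ)/def2-SVP in the gas phase and every barrier as measured from the separated molecules. The calculation arrives at a barrier of 15.9 kcal/mol at B3LYP-D3(BJ)/def2-SVP in the gas phase, in electronic energy, above the separated molecules. For the whole step it yields a -32.3 kcal/mol reaction energy at B3LYP-D3(BJ)/def2-SVP in the gas phase, in electronic energy, between the separate, relaxed molecules of the two sides.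

What does a change of basis set alone do? The single point at B3LYP-D3(BJ)/def2-TZVP gives a barrier of 19.3 kcal/mol at B3LYP-D3(BJ)/def2-TZVP//B3LYP-D3(BJ)/def2-SVP in the gas phase, in electronic energy, above the separated molecules. The step as a whole comes out with a -25.9 kcal/mol reaction energy at B3LYP-D3(BJ)/def2-TZVP//B3LYP-D3(BJ)/def2-SVP in the gas phase, in electronic energy, between the separate, relaxed molecules of the two sides. Going from B3LYP-D3(BJ)/def2-SVP to B3LYP-D3(BJ)/def2-TZVP//B3LYP-D3(BJ)/def2-SVP, in electronic energy in the gas phase, raises the barrier, counted from the separated molecules, by 3.4 kcal/mol.

What remains is a change of functional on the original basis set, the single point at PBE0-D3(BJ)/def2-SVP. Here the saddle point stands at a barrier of 13.6 kcal/mol at PBE0-D3(BJ)/def2-SVP//B3LYP-D3(BJ)/def2-SVP in the gas phase, in electronic energy, above the separated molecules. The two sides of the step are separated by a -41.3 kcal/mol reaction energy at PBE0-D3(BJ)/def2-SVP//B3LYP-D3(BJ)/def2-SVP in the gas phase, in electronic energy, between the separate, relaxed molecules of the two sides. Going from B3LYP-D3(BJ)/def2-SVP to PBE0-D3(BJ)/def2-SVP//B3LYP-D3(BJ)/def2-SVP, in electronic energy in the gas phase, lowers the barrier, counted from the separated molecules, by 2.3 kcal/mol. Outside that comparison, ωB97M-V/def2-TZVP, which benchmarks usually find more accurate, gives this step a barrier of 21.1 kcal/mol and a reaction energy of -33.2 kcal/mol on the same geometries.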